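Begin with what the forecaster had on the desk. It saw the structures, the bonds that change, the level and the medium, and it saw none of the calculation's numbers. You can start from the same place, so here is the reaction as drawn: `[CH3:4][CH:9]=[CH2:3].C=C(C)[C:1](C)=[O:5]>>C=C(C)[C:1](C)([OH:5])[CH:9]1[CH2:3][CH2:4]1`. In it, partner A is `[CH2:3]=[CH:9][CH3:4]`, which bears C3, C4, H4 and C9, and partner B is `C=C(C)[C:1](C)=[O:5]`, which bears C1 and O5.

Now read the drawing with me. What has to happen? C1-C9 forms, which gives the carbonyl carbon a new carbon neighbour. C4-C3 forms as well, and with C9 those atoms close a ring of three carbons. O5-H4 forms and C4-H4 breaks, so H4 moves from the methyl carbon to the oxygen. C1-O5 and C9-C3 each drop to a single bond. Follow the reacting atoms round from C1 through O5, H4, C4 and C3 to C9, and you have the ring of six atoms of the transition state.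

What could a mind do with that much? The forecaster judged the step extremely demanding. The forecaster reasoned that a carbon-hydrogen bond and both double bonds would have to give way at once. It reasoned that the geometry would force C4 to reach across to C3 while releasing H4 toward O5. The forecaster guessed a figure for the barrier from this reasoning. It pictured definite lengths for C1-C9 and C4-C3 at the top, with C4-C3 expected to be somewhat longer. It concluded that the transition state would be late because so hard a climb should reach its top only once the new bonds had come a good way.

So how high is the climb? For every energy from here on, barriers are counted from the separated molecules; unless something else is named they are given in electronic energy, in the gas phase, at ωB97M-V/def2-TZVP//B3LYP-D3(BJ)/def2-SVP. A first figure is a barrier in electronic energy above the separated molecules at B3LYP-D3(BJ)/def2-SVP in the gas phase that comes to 69.5 kcal/mol. Where does that energy go? The electronic distortion energy of partner B at B3LYP-D3(BJ)/def2-SVP in the gas phase, 31.9 kcal/mol, is smaller than that of partner A, 70.0 kcal/mol. The 70.0 kcal/mol of electronic energy to distort partner A, the 31.9 kcal/mol of electronic energy to distort partner B and the electronic interaction energy of -32.4 kcal/mol between them add up to the barrier of 69.5 kcal/mol in electronic energy above the separated molecules at B3LYP-D3(BJ)/def2-SVP in the gas phase. The second figure, the one this case is judged on, is a barrier in electronic energy above the separated molecules at ωB97M-V/def2-TZVP//B3LYP-D3(BJ)/def2-SVP in the gas phase that comes to 75.9 kcal/mol. The blind forecast of 70.0 kcal/mol for the barrier in electronic energy above the separated molecules at ωB97M-V/def2-TZVP//B3LYP-D3(BJ)/def2-SVP in the gas phase came out 5.9 kcal/mol too low.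

What does the top of the climb look like? The calculation locates a saddle point with a single imaginary frequency of 1305i cm-1, and the path has a single stage. Which atoms move in that mode? O5-H4 makes up 58% of the stretching of the four forming and breaking bonds in the imaginary mode, and C4-H4 makes up 40% of the stretching of the four forming and breaking bonds in the imaginary mode. For the carbon skeleton, C1-C9 makes up 2% of the stretching of the four forming and breaking bonds in the imaginary mode, and C4-C3 makes up 1% of the stretching of the four forming and breaking bonds in the imaginary mode.

Take the bond at the carbonyl carbon. The optimised structure has a C1-C9 distance of 1.72 Å at the transition state, beside a C1-C9 distance of 1.53 Å at the product end of the path. The blind forecast of 2.10 Å for C1-C9 at the transition state came out 0.38 Å too long.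

Then the ring closure. Here you find a C4-C3 distance of 2.24 Å, beside a C4-C3 distance of 1.51 Å at the product end of the path. The blind forecast of 2.20 Å for C4-C3 at the transition state came out 0.04 Å too short, which counts as a hit.

Now follow H4. The bond it leaves has a C4-H4 distance of 1.10 Å at the reactant end of the path, and then a C4-H4 distance of 1.28 Å at the transition state. The bond it joins has an O5-H4 distance of 1.33 Å, and then an O5-H4 distance of 0.97 Å at the product end of the path.

Two terms before we go on: by bond order is meant the Wiberg bond order in the IAO basis, by charge the IAO charge, at B3LYP-D3(BJ)/def2-SVP. Which way does charge flow between the partners? The gap from the HOMO of partner A to the LUMO of partner B at B3LYP-D3(BJ)/def2-SVP, 5.5 eV, is smaller than the gap from the HOMO of partner B to the LUMO of partner A at B3LYP-D3(BJ)/def2-SVP, 7.3 eV. Partner A has given up 0.31 e of charge at the transition state, and partner B has taken up 0.31 e of charge at the transition state. Look at the carbonyl carbon, where the calculation pairs a charge of 0.37 e on C1 at the reactant end of the path with a charge of 0.25 e on C1 at the transition state. At its oxygen you read a charge of -0.42 e on O5 at the reactant end of the path and a charge of -0.52 e on O5 at the transition state.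

How far have the bonds come? The structure has C1-C9 with a bond order of 0.70 and C4-C3 with a bond order of 0.36. On the hydrogen you read C4-H4 with a bond order of 0.55 and O5-H4 with a bond order of 0.35. The two drawn double bonds appear as C1-O5 with a bond order of 1.20 and C9-C3 with a bond order of 1.34. Put those on a common scale. C1-C9 has covered 72% of the way to its product bond order, and C4-C3 has covered 36% of the way to its product bond order. O5-H4 has covered 40% of the way to its product bond order, and C4-H4 has covered 42% of the way to its product bond order. Along the path C4-C3 lags behind C1-C9. On average the four forming and breaking bonds stand at 48% of their change in bond order at the transition state, with a synchronicity of 0.83 at the transition state.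

And where does that place the saddle point on the path? The blind forecast that the transition state would be late does not hold: this is a central transition state.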